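`C[c:10]1[n:9][cH:3][cH:4][n:5][n:11]1.C1CC1[CH:8]=[CH2:7]`

Two bonds have to be made, C10-C7 and C4-C8. They join the ring carbons C10 and C4 of `C[c:10]1[n:9][cH:3][cH:4][n:5][n:11]1` to the alkene carbons C7 and C8 of `[CH2:7]=[CH:8]C1CC1`. C7-C8 drops to a single bond. Inside the six-membered ring, C10-N11, N5-C4, C10-N9 and C3-C4 drop to single bonds, while N11-N5 and N9-C3 rise to double bonds. The methyl group stays on C10 and the cyclopropyl group stays on C8. In `C[C@@:10]12[CH2:7][C@H:8](C3CC3)[C@@H:4]([CH:3]=[N:9]1)[N:5]=[N:11]2`, C10 and C4 are bridgeheads, spanned by three bridges of two atoms each: N11 and N5, N9 and C3, C7 and C8.

At what level was this step located? The saddle point and the minima on both sides were optimised at B3LYP-D3(BJ)/def2-SVP, and every other level here is a single point on those geometries. Three questions stay open. How high is the barrier at each level? What reaction energy goes with each level? How far does each single-point level stand from the level of the geometry? Energies are given in electronic energy at B3LYP-D3(BJ)/def2-SVP in the gas phase, unless something else is named, and a barrier is counted from the separated molecules.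

How high is the barrier, then? The level of the geometry assigns the step a 16.7 kcal/mol barrier in electronic energy above the separated molecules at B3LYP-D3(BJ)/def2-SVP in the gas phase. Two levels differ from it in basis set alone. The calculation gives a 16.0 kcal/mol barrier in electronic energy above the separated molecules at B3LYP-D3(BJ)/6-31G(d)//B3LYP-D3(BJ)/def2-SVP in the gas phase for one of them. Its partner gives a 20.4 kcal/mol barrier in electronic energy above the separated molecules at B3LYP-D3(BJ)/def2-TZVP//B3LYP-D3(BJ)/def2-SVP in the gas phase. Two further levels form a pair, with one functional and two basis sets. The first member of this pair gives a 16.0 kcal/mol barrier in electronic energy above the separated molecules at M06-2X/6-31G(d)//B3LYP-D3(BJ)/def2-SVP in the gas phase. The second member gives a 17.1 kcal/mol barrier in electronic energy above the separated molecules at M06-2X/6-311+G(d,p)//B3LYP-D3(BJ)/def2-SVP in the gas phase. One level remains, with the basis set of the geometry's own level and another functional, and the step comes out there with an 18.8 kcal/mol barrier in electronic energy above the separated molecules at ωB97X-D/def2-SVP//B3LYP-D3(BJ)/def2-SVP in the gas phase.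

What reaction energy goes with each level, in the same order? The level of the geometry assigns the step a reaction energy of -13.9 kcal/mol in electronic energy between the separate, relaxed molecules of the two sides at B3LYP-D3(BJ)/def2-SVP in the gas phase. Its first basis-set partner gives a reaction energy of -15.1 kcal/mol in electronic energy between the separate, relaxed molecules of the two sides at B3LYP-D3(BJ)/6-31G(d)//B3LYP-D3(BJ)/def2-SVP in the gas phase. Its second gives a reaction energy of -8.5 kcal/mol in electronic energy between the separate, relaxed molecules of the two sides at B3LYP-D3(BJ)/def2-TZVP//B3LYP-D3(BJ)/def2-SVP in the gas phase. The pair comes next, with a reaction energy of -20.8 kcal/mol in electronic energy between the separate, relaxed molecules of the two sides at M06-2X/6-31G(d)//B3LYP-D3(BJ)/def2-SVP in the gas phase for its first member. Its second member gives a reaction energy of -18.3 kcal/mol in electronic energy between the separate, relaxed molecules of the two sides at M06-2X/6-311+G(d,p)//B3LYP-D3(BJ)/def2-SVP in the gas phase. The remaining level gives a reaction energy of -20.1 kcal/mol in electronic energy between the separate, relaxed molecules of the two sides at ωB97X-D/def2-SVP//B3LYP-D3(BJ)/def2-SVP in the gas phase.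

How far, then, does each barrier stand from the one at the level of the geometry? Start with the two levels that differ from it in basis set alone. Set against B3LYP-D3(BJ)/def2-SVP, B3LYP-D3(BJ)/6-31G(d)//B3LYP-D3(BJ)/def2-SVP moves the barrier, counted from the separated molecules, by 0.8 kcal/mol, which counts as about the same, both in electronic energy in the gas phase. Then comes the second of these two. Set against B3LYP-D3(BJ)/def2-SVP, B3LYP-D3(BJ)/def2-TZVP//B3LYP-D3(BJ)/def2-SVP raises the barrier, counted from the separated molecules, by 3.7 kcal/mol, both in electronic energy in the gas phase.

The pair with one functional is next. Set against B3LYP-D3(BJ)/def2-SVP, M06-2X/6-31G(d)//B3LYP-D3(BJ)/def2-SVP moves the barrier, counted from the separated molecules, by 0.7 kcal/mol, which counts as about the same, both in electronic energy in the gas phase. Its second member remains. Set against B3LYP-D3(BJ)/def2-SVP, M06-2X/6-311+G(d,p)//B3LYP-D3(BJ)/def2-SVP moves the barrier, counted from the separated molecules, by 0.4 kcal/mol, which counts as about the same, both in electronic energy in the gas phase.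

That leaves the level with the geometry's own basis set. Set against B3LYP-D3(BJ)/def2-SVP, ωB97X-D/def2-SVP//B3LYP-D3(BJ)/def2-SVP raises the barrier, counted from the separated molecules, by 2.1 kcal/mol, both in electronic energy in the gas phase.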